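Let us start at the board with what is drawn: `C=CC[N:3]=[N+:6]=[N-:4].COC(=O)O[CH:1]=[C:8](C)C>>C=CC[N:3]1[N:6]=[N:4][C:8](C)(C)[C@H:1]1OC(=O)OC`. On the azide, N3 carries the allyl group, N6 is the central nitrogen and N4 is the terminal one. On the alkene, C1 carries one hydrogen and the oxygen of the methyl carbonate group, while C8 carries two methyl groups. As drawn, from left to right, this step is a 1,3-dipolar cycloaddition of an azide to an alkene. Reading across the arrow, we see that N3-C1 forms and N4-C8 forms. C1-C8 drops to a single bond, and so does N3-N6. The atoms N3, N6, N4, C8 and C1 end up in a five-membered ring.

The forecaster reasoned that the oxygen on C1 would help only a little. It reasoned that an alkyl azide would be only a modest dipole and that the allyl group on N3 would offer no activation. The forecaster expected the two methyl groups on C8 to make the approach harder, so the barrier should be on the high side. The forecaster argued that turning a pi bond and a dipole into two sigma bonds would leave the step downhill. It reasoned that the quaternary carbon C8 would trim that energy release slightly.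

We fix our terms first: here the level is ωB97M-V/def2-TZVP//B3LYP-D3(BJ)/def2-SVP in the gas phase, energies are told in electronic energy and a barrier is measured from the separated molecules, save where something else is named. The calculation finds a barrier of 18.6 kcal/mol in electronic energy above the separated molecules at ωB97M-V/def2-TZVP//B3LYP-D3(BJ)/def2-SVP in the gas phase. The blind forecast of 23.0 kcal/mol for the barrier in electronic energy above the separated molecules at ωB97M-V/def2-TZVP//B3LYP-D3(BJ)/def2-SVP in the gas phase came out 4.4 kcal/mol too high.

Now we walk through the kinds of energy, starting from that bare electronic value. Next on the ladder comes a barrier of 19.8 kcal/mol in electronic energy with zero-point energy above the separated molecules at ωB97M-V/def2-TZVP//B3LYP-D3(BJ)/def2-SVP in the gas phase. Then we write a barrier of 19.0 kcal/mol in enthalpy above the separated molecules at ωB97M-V/def2-TZVP//B3LYP-D3(BJ)/def2-SVP in the gas phase. The next rung is a barrier of 34.6 kcal/mol in free energy (harmonic, 1 atm) above the separated molecules at ωB97M-V/def2-TZVP//B3LYP-D3(BJ)/def2-SVP in the gas phase. Treating the low modes differently gives a barrier of 34.5 kcal/mol in free energy (low modes after Grimme, 1 atm) above the separated molecules at ωB97M-V/def2-TZVP//B3LYP-D3(BJ)/def2-SVP in the gas phase. A standard state is the reference concentration or pressure at which each dissolved species is taken to stand when its free energy is quoted. The switch of state gives a barrier of 32.7 kcal/mol in free energy (harmonic, 1 M) above the separated molecules at ωB97M-V/def2-TZVP//B3LYP-D3(BJ)/def2-SVP in the gas phase. Its partner on the same state is a barrier of 32.6 kcal/mol in free energy (low modes after Grimme, 1 M) above the separated molecules at ωB97M-V/def2-TZVP//B3LYP-D3(BJ)/def2-SVP in the gas phase.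

Now the level of theory. Keeping the structures of the saddle point and of the minima on both sides as B3LYP-D3(BJ)/def2-SVP gave them, the barrier in electronic energy above the separated molecules in the gas phase is 11.0 kcal/mol at B3LYP-D3(BJ)/def2-SVP, 16.7 kcal/mol at M06-2X/6-311+G(d,p), 11.4 kcal/mol at PBE0-D3(BJ)/def2-SVP and 18.6 kcal/mol at ωB97M-V/def2-TZVP. We take the shifts one at a time. With B3LYP-D3(BJ)/def2-SVP as the reference, M06-2X/6-311+G(d,p)//B3LYP-D3(BJ)/def2-SVP gives a barrier, counted from the separated molecules, that is 5.7 kcal/mol higher, in electronic energy in the gas phase. With B3LYP-D3(BJ)/def2-SVP as the reference, PBE0-D3(BJ)/def2-SVP//B3LYP-D3(BJ)/def2-SVP moves the barrier, counted from the separated molecules, by no more than 0.4 kcal/mol, in electronic energy in the gas phase: the two values count as about the same.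

Where does the step lead? We find a reaction energy of -31.8 kcal/mol in electronic energy between the minima at the two ends of the path at ωB97M-V/def2-TZVP//B3LYP-D3(BJ)/def2-SVP in the gas phase. We also find a reaction energy of -25.2 kcal/mol in electronic energy between the minima at the two ends of the path at B3LYP-D3(BJ)/def2-SVP in the gas phase. The calculation adds a reaction energy of -37.8 kcal/mol in electronic energy between the separate, relaxed molecules of the two sides at ωB97M-V/def2-TZVP//B3LYP-D3(BJ)/def2-SVP in the gas phase. The blind forecast of -30.0 kcal/mol for the reaction energy in electronic energy between the separate, relaxed molecules of the two sides at ωB97M-V/def2-TZVP//B3LYP-D3(BJ)/def2-SVP in the gas phase came out 7.8 kcal/mol too high.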